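Start with what hangs on the reacting atoms. The carbene `[F:6][C:1][F:9]` has two fluorine atoms, F6 and F9, on its carbon C1, and C1 carries nothing else, with only two bonds drawn to it. The alkyne `CC(=O)OCC(C)(C)[C:7]#[CH:5]` has one hydrogen on its end carbon C5. Its other alkyne carbon, C7, is bonded to a carbon that bears two methyl groups and a methylene group, and the oxygen on that methylene belongs to an acetate ester. The product drawn from these two molecules is `CC(=O)OCC(C)(C)[C:7]1=[CH:5][C@@:1]1([F:6])[F:9]`. The step drawn here, read from left to right, is an addition of a singlet carbene to an alkyne (a cyclopropene forms).

Two bonds are new on the product side, C1-C5 and C1-C7, and each joins the carbene carbon to one alkyne carbon. C1, C5 and C7 make up a ring of three carbons. No drawn bond is gone, and no atom leaves either molecule. C5-C7, a triple bond in the alkyne, is drawn as a double bond in the ring. In the product C1 has four bonds, two to the ring carbons and two to F6 and F9. C5 is a ring carbon with one hydrogen, and C7 is the ring carbon that bears the side chain with the ester. No formal charge is drawn on any atom on either side.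

By reaction energy is meant the difference between the separate, relaxed molecules of the two sides; one set of geometries, optimised at B3LYP-D3(BJ)/def2-SVP, serves both levels; electronic energies in the gas phase are used throughout. From B3LYP-D3(BJ)/def2-SVP to B3LYP-D3(BJ)/def2-TZVP this step's reaction energy goes from -59.6 kcal/mol to -50.5 kcal/mol; the shift is +9.1 kcal/mol. Within the class, over 239 counted steps, the shift has its median at +8.1 kcal/mol; +6.8 kcal/mol to +9.2 kcal/mol holds eight of ten; this step is among those counted and lies inside that span. For a further step of this class, its reaction energy at B3LYP-D3(BJ)/def2-SVP plus 8.1 kcal/mol stands for the one at B3LYP-D3(BJ)/def2-TZVP; 1.3 kcal/mol is the margin, that span's farthest reach from its median; the margin tells how well the one level can stand in for the other in this class, not how accurate either is. For this step the rule yields -59.6 kcal/mol plus 8.1 kcal/mol, that is -51.5 kcal/mol; the value computed at B3LYP-D3(BJ)/def2-TZVP is -50.5 kcal/mol; the two values lie 1.0 kcal/mol apart, inside the margin.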